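How high is the barrier when the nitrogen of this aniline attacks the alkyne on gold? Begin with the drawing.

`[Au+:1]<-1(<-[P:3](c2ccccc2)(c2ccccc2)c2ccccc2)<-[C:2](c2cc(Br)cc(C(=[O:7])N3C[C@H](O[C@@H](C)C3)C)c2[NH2:4])#[C:5]1C>>[Au:1]([C:2]1=[C:5](C)[NH2+:4]c2c(C(N3C[C@@H](O[C@@H](C3)C)C)=[O:7])cc(cc12)Br)<-[P:3](c1ccccc1)(c1ccccc1)c1ccccc1`

In the starting complex Au1 holds triphenylphosphine, and the same metal carries the alkyne C2-C5 side-on. C5 bears a methyl group, and C2 sits on an aryl ring. On the ring carbon next to that one stands N4, an amino group with H4 among its hydrogens. Beside N4 on the ring is an amide, with O7 as its oxygen and a dimethylmorpholine as its amine part, and a bromine sits across the ring from N4. What happens here is the attack of an ortho heteroatom on an aryl alkyne bound to gold. In the drawing C5-N4 forms while Au1-C5 breaks. The new ring is five-membered: it holds N4, C5, C2 and two aryl carbons, and in the end structure the metal sits on C2 alone. The neural network potential OrbMol v2 gave both geometries and energies. The complex bears a single positive charge overall, and no counterion was included.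

The forecaster was given the drawing, the kind of step, the method and a note on the starting form, and no number. The forecaster judged the phosphine gold fragment a strong, soft acceptor that held the alkyne side-on and slipped toward C2 as C5, with only its methyl group, took on positive character. It reasoned that N4 was a weak nucleophile, its electrons shared with a ring carrying a bromine and an ortho amide, and that N4 had to twist out of that sharing to reach C5 along a strained five-membered endo path. It judged that this set a moderate barrier, while the strongly activated cationic alkyne and the preorganised geometry held the climb down. It reasoned that the product gained a carbon-nitrogen sigma bond and a strong gold-vinyl bond and lost the alkyne pi bond, yet held a localised ammonium charge with no base present. It expected the amide oxygen O7 to help by accepting a hydrogen bond from the ammonium, and it settled on moderate exothermicity. The forecaster expected a fairly early to middling saddle point, with C5-N4 still longer than a bond and Au1-C5 stretched through slippage.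

Now the calculation. OrbMol v2 imitates ωB97M-V/def2-TZVPD; a small network taught at this level on like steps corrected its electronic energies. The electronic energies hold no zero-point energy. The zero is the starting minimum, in gas-phase electronic energy, unless noted. The answer to the opening question is a climb of 15.8 kcal/mol in electronic energy to the saddle point. A single initial conformer stands behind the barrier. On the barrier in electronic energy the forecaster named 14.0 kcal/mol, which is 1.8 kcal/mol too low. The thermal count gives 16.4 kcal/mol as the free energy of activation at 298 K and one atmosphere (low modes treated after Grimme). The thermal terms stem from the uncorrected potential. The energy of the whole step comes next. The end lies 9.9 kcal/mol below the start in electronic energy. For end minus start in electronic energy the forecast stood at -8.0 kcal/mol, 1.9 kcal/mol too high. The free energy of the step at 298 K comes to -5.6 kcal/mol.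

Geometry follows, beginning with the bond that forms. At the transition state C5-N4 is 2.32 Å, in the product form 1.50 Å. The guess for C5-N4 in the transition structure, 2.00 Å, lay 0.32 Å too short. The bond that breaks comes after it. Au1-C5 passes from 2.31 Å through 2.76 Å in the transition structure to 3.08 Å. For Au1-C5 at the saddle point the forecast stood at 2.80 Å, 0.04 Å too long. Now follow the carbon that keeps the metal. Au1-C2 runs from 2.29 Å through 2.11 Å at the saddle point to 2.07 Å. C2-C5 passes from 1.23 Å in the reactant form to 1.26 Å in the transition state and to 1.34 Å in the product form. The angles around the metal end complete the picture. The angle Au1-C2-C5 passes from 75° through 107° at the saddle to 128°. The angle P3-Au1-C2 passes from 171° in the transition state to 177° in the product form. One last contact involves the amide. In the reactant form the distance H4···O7 is 2.0 Å, at the transition state 2.0 Å, in the product form 2.1 Å. Only this step of the cycle was calculated.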